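`CC(C)(C)[CH2:4][N+:8]#[C-:9]`

Two bonds carry this rearrangement: C4-C9 forms and C4-N8 breaks. The starting material is the isocyanide `CC(C)(C)[CH2:4][N+:8]#[C-:9]`. Its methylene carbon C4 is attached on one side to a tert-butyl group and on the other side to N8, which is drawn with a positive formal charge. N8 is triply bonded to the terminal carbon C9, drawn with a negative formal charge. The product is the nitrile `CC(C)(C)[CH2:4][C:9]#[N:8]`. Here the same methylene carbon holds C9, and N8 has become the free terminus. The two-atom unit made of N8 and C9 stays joined throughout, and the tert-butyl group is the same on both sides of the arrow. All the chemistry therefore happens at one carbon, which trades one end of that unit for the other.

Reading these two drawings as a bench chemist, I am left with plain questions. Where along the path does the transition state lie? How far has each of the two bonds come at that place? How high is the climb? And what do the atoms look like as the nitrile end of the path comes into view?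

Two conventions have to be in place to read what comes next. On bonding, by bond order is meant the Wiberg bond order in the IAO basis. On energies, unless something else is named, an energy here is an electronic energy at B3LYP-D3(BJ)/def2-SVP in the gas phase, and a barrier is counted from the minimum at the reactant end of the path.

The place to look at in the molecule is C4, caught between its old partner and its new one. Regarding the top of the path, the transition state comes at 57% of the stretch of the path in which the bonds change. The thing to watch there is the pair of distances from C4 to the two ends of the migrating unit, and the calculation finds that 57% into the stretch of the path in which the bonds change, the electronic energy at B3LYP-D3(BJ)/def2-SVP in the gas phase stands at 44.3 kcal/mol above the minimum at the reactant end of the path; C4-C9 is 1.82 Å long (bond order 0.53), C4-N8 is 1.87 Å long (0.45). Taking the bond changes as the yardstick, judged by how far the bond changes have come, the transition state is central. Do the two changes come in separate episodes? In the computed path, along the path the bonds change in one stage. Each bond also has its own midpoint: C4-C9 is half changed at 58% of the stretch of the path in which the bonds change, and C4-N8 is half changed at 51% of that stretch.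

Now the height of the climb. The path's own summit corresponds to a barrier of 44.3 kcal/mol in electronic energy above the minimum at the reactant end of the path at B3LYP-D3(BJ)/def2-SVP in the gas phase. A second treatment of the energy on the same geometries yields a barrier of 38.5 kcal/mol in electronic energy above the minimum at the reactant end of the path at ωB97M-V/def2-TZVP//B3LYP-D3(BJ)/def2-SVP in the gas phase.

What remains is the product side. The thing to check there is how C4 stands to C9 and what is left of its contact with N8. Close to the end, 97% into the stretch of the path in which the bonds change, the electronic energy at B3LYP-D3(BJ)/def2-SVP in the gas phase stands at 20.0 kcal/mol above the minimum at the reactant end of the path; C4-C9 is 1.54 Å long (bond order 0.96), C4-N8 is 2.24 Å long (0.06).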